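The reaction `CCOC(=O)[C:1](=[CH2:4])[CH2:7][O:6][C:3]#[N:9]>>CCOC(=O)[C:1]([CH2:4][N:9]=[C:3]=[O:6])=[CH2:7]` starts from a molecule with an ethyl ester group on C1, and C1 is bonded to both C4 and C7. C4 is a methylene end joined to C1 by a double bond. C7 is a methylene carbon that carries O6 of the cyanate group, in which C3 stands between O6 and N9 and is triple-bonded to N9. Reading across the arrow, the new bond N9-C4 forms and O6-C7 breaks. In the same step C7-C1 rises to a double bond, C1-C4 drops to a single bond, C3-N9 drops to a double bond, and C3-O6 rises to a double bond. The reacting atoms form a ring of six atoms at the transition state.

As drawn, from left to right, this step is a [3,3]-sigmatropic rearrangement of an allylic cyanate or thiocyanate to an isocyanate or isothiocyanate.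

The forecaster pictured a single cyclic transition state with a polar component. That single event should keep the barrier beneath any stepwise ionic or radical alternative. The forecaster reasoned that the ester group would stay conjugated with a double bond at both ends of the step. Its effect on the barrier should therefore be small, and it might lower the climb slightly by stabilising partial charge on the allyl fragment, though the forecaster was probably mistaken about that stabilisation, since the allyl fragment in such a shift is partly positive and an ester withdraws electrons. The forecaster expected a strongly downhill step, since the isocyanate should have a stronger carbon-oxygen multiple bond and should be rid of the weak oxygen-carbon single bond of the cyanate.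

For the energies, here the level is ωB97M-V/def2-TZVP//B3LYP-D3(BJ)/def2-SVP in the gas phase, energies are told in electronic energy and a barrier is measured from the reactant at its lowest located minimum, save where something else is named. The calculation arrives at an 18.5 kcal/mol barrier at ωB97M-V/def2-TZVP//B3LYP-D3(BJ)/def2-SVP in the gas phase, in electronic energy, above the reactant at its lowest located minimum. The blind forecast of 24.0 kcal/mol for the barrier in electronic energy above the reactant at its lowest located minimum at ωB97M-V/def2-TZVP//B3LYP-D3(BJ)/def2-SVP in the gas phase was 5.5 kcal/mol too high.

The same saddle point can also be evaluated with other methods. Keeping the structures of the saddle point and of the minima on both sides as B3LYP-D3(BJ)/def2-SVP gave them, the barrier in electronic energy above the reactant at its lowest located minimum in the gas phase is 16.1 kcal/mol at B3LYP-D3(BJ)/def2-SVP, 14.5 kcal/mol at B3LYP-D3(BJ)/6-31G(d), 21.7 kcal/mol at ωB97X-D/def2-SVP and 18.5 kcal/mol at ωB97M-V/def2-TZVP. Two of the differences deserve stating on their own. With B3LYP-D3(BJ)/def2-SVP as the reference, B3LYP-D3(BJ)/6-31G(d)//B3LYP-D3(BJ)/def2-SVP gives a barrier, counted from the reactant at its lowest located minimum, that is 1.6 kcal/mol lower, in electronic energy in the gas phase. In the same comparison, with B3LYP-D3(BJ)/def2-SVP as the reference, ωB97X-D/def2-SVP//B3LYP-D3(BJ)/def2-SVP gives a barrier, counted from the reactant at its lowest located minimum, that is 5.6 kcal/mol higher, in electronic energy in the gas phase.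

The step leads to the isocyanate `C=C(CN=C=O)C(=O)OCC`. The path ends with a -27.7 kcal/mol reaction energy at ωB97M-V/def2-TZVP//B3LYP-D3(BJ)/def2-SVP in the gas phase, in electronic energy, between the minima at the two ends of the path. The calculation also has a -28.1 kcal/mol reaction energy at ωB97M-V/def2-TZVP//B3LYP-D3(BJ)/def2-SVP in the gas phase, in electronic energy, between the reactant and the product, each at its lowest located minimum. Beside it stands a -32.1 kcal/mol reaction energy at B3LYP-D3(BJ)/def2-SVP in the gas phase, in electronic energy, between the minima at the two ends of the path. As to the overall energy change, the blind forecast of -22.0 kcal/mol for the reaction energy in electronic energy between the reactant and the product, each at its lowest located minimum at ωB97M-V/def2-TZVP//B3LYP-D3(BJ)/def2-SVP in the gas phase was 6.1 kcal/mol too high.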